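Notes on this one, starting at the reactant end of the path, where every bond still stands as drawn. The step: `C1COC([C:5]2=[CH:2][C@H:8]3O[C@@H:1]2[CH:9]=[CH:3]3)O1>>o1[cH:1][cH:9][cH:3][cH:8]1.C1COC([C:5]#[CH:2])O1`. The step drawn here, read from left to right, is a retro-Diels-Alder loss of an alkyne from a 7-oxanorbornadiene to a furan.

Reading the left side. The skeleton is a six-membered carbon ring with one oxygen bridging across it, and that ring holds two carbon-carbon double bonds. The bridgehead carbons are C1 and C8. Each is bonded to the bridging oxygen and carries one hydrogen. From C1 the skeleton runs to C5 on one side and to C9 on the other; from C8 it runs to C2 and to C3. C2-C5 is one double bond, and C9-C3 is the other. C9 and C3 carry a hydrogen each, and so does C2. C5 carries the substituent, a cyclic acetal: a five-membered ring with two oxygens, attached through the carbon that sits between those oxygens.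

Reading the right side. Two molecules stand there, the furan `[cH:3]1[cH:9][cH:1]o[cH:8]1` and the alkyne `[CH:2]#[C:5]C1OCCO1`. So two bonds break, C1-C5 and C8-C2, and that cuts the unit of C5 and C2 out of the skeleton. No bond forms between atoms that were apart. C2-C5 becomes the triple bond of the alkyne, with the hydrogen on the C2 end and the acetal on the C5 end. In the part that stays, C1-C9 rises to a double bond, C3-C8 rises to a double bond, and C9-C3 drops to a single bond. The bridging oxygen keeps both of its bonds and becomes the ring oxygen of the furan. C1 and C8 end up as the furan carbons next to that oxygen, C9 and C3 as the other two.

What is open? How high is the climb? Where on the path does the transition state lie? Do C1-C5 and C8-C2 change together or one after the other, given that only C5 carries the acetal? And how does the reaction energy come out?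

Conventions for these notes: unless something else is named, an energy here is an electronic energy at B3LYP-D3(BJ)/def2-SVP in the gas phase, and a barrier is counted from the minimum at the reactant end of the path. Also, by bond order is meant the Wiberg bond order in the IAO basis, by charge the IAO charge.

The stop to make is the top of the climb. What to look at there is the length and bond order of each of the two breaking bonds, side by side. 51% into the stretch of the path in which the bonds change, the electronic energy at B3LYP-D3(BJ)/def2-SVP in the gas phase stands at 35.7 kcal/mol above the minimum at the reactant end of the path; C1-C5 is 2.15 Å long (bond order 0.38), C8-C2 is 2.14 Å long (0.41). The transition state lies at 51% of the stretch of the path in which the bonds change, and judged by how far the bond changes have come, the transition state is central.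

For the height, the calculation gives a 35.7 kcal/mol barrier in electronic energy above the minimum at the reactant end of the path at B3LYP-D3(BJ)/def2-SVP in the gas phase. Beside it stands a 41.1 kcal/mol barrier in electronic energy above the minimum at the reactant end of the path at ωB97M-V/def2-TZVP//B3LYP-D3(BJ)/def2-SVP in the gas phase.

Back to the pair of breaking bonds and their sequence. Along the path C1-C5 and C8-C2 change together, and C1-C5 and C8-C2 are about equally far along at the transition state.

Past the top, keep watching the same two bonds, now at the outer edge of the stretch where the bonding changes. 95% into the stretch of the path in which the bonds change, the electronic energy at B3LYP-D3(BJ)/def2-SVP in the gas phase stands at 22.7 kcal/mol above the minimum at the reactant end of the path; C1-C5 is 2.58 Å long (bond order 0.06), C8-C2 is 2.59 Å long (0.06). The point at 95% of that stretch is not the path's end: its energy stands 11.6 kcal/mol above the minimum at the product end of the path. The step carries an 11.1 kcal/mol reaction energy in electronic energy between the minima at the two ends of the path at B3LYP-D3(BJ)/def2-SVP in the gas phase.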